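I put the step on the page: `C[C:1](=O)[N:2](C)[C:4](C)=[CH2:7]>>C[C:1](=O)[CH2:7]/[C:4](C)=[N:2]\C`. The forecaster thought at once of an acetyl group on the move. I read the left side atom by atom. C1 is the carbonyl carbon of the acetyl group, and it sits on N2. N2 carries a methyl group and C4. C4 carries a methyl group too, and it is double-bonded to C7, the methylene end. On the right side C1 sits on C7, and N2 is double-bonded to C4. I commit to the bookkeeping. C1-N2 breaks. C7-C1 forms. C4-N2 rises to a double bond. C7-C4 drops to a single bond. The left side holds an amide. The right side holds a ketone and an imine.

I follow the forecaster from here. The forecaster pictured C1 bridging N2 and C7 in a ring of four atoms. A four-centre shift of this kind should be an awkward motion. The forecaster reasoned that the carbonyl at C1 would help by taking electron density from C7 as the bond to nitrogen weakened. It pictured an addition to the carbonyl that would go along with loss of the nitrogen. The forecaster judged that giving up the amide delocalisation on the way to the top would be the main expense. That expense should set the barrier.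

Next came the geometry. Both partial bonds should be long at the transition state and similar in extent. The forecaster expected C1-N2 to be the shorter of the pair because the bond to nitrogen would be the stronger one and the four-membered ring would be compact. The forecaster reasoned that trading an amide for a ketone plus an imine would offer no strong driving force. The transition state should then lie near the middle of the path.

I leave the drawing now and go to the calculation. How high is the climb? One convention comes before any energy: barriers are counted from the minimum at the reactant end of the path; unless something else is named they are given in electronic energy, in the gas phase, at B3LYP-D3(BJ)/def2-SVP. The calculation gives a 71.9 kcal/mol barrier in electronic energy above the minimum at the reactant end of the path at B3LYP-D3(BJ)/def2-SVP in the gas phase. The blind forecast of 40.0 kcal/mol for the barrier in electronic energy above the minimum at the reactant end of the path at B3LYP-D3(BJ)/def2-SVP in the gas phase was 31.9 kcal/mol too low. The step as a whole comes with a reaction energy of 7.1 kcal/mol in electronic energy between the minima at the two ends of the path at B3LYP-D3(BJ)/def2-SVP in the gas phase.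

How far apart do the atoms stand at the top? I take the forming bond now. The finished bond has a C7-C1 distance of 1.53 Å at the product end of the path. Its partial form has a C7-C1 distance of 2.21 Å at the transition state. The forecast of 2.10 Å for C7-C1 was 0.11 Å too short, which counts as a hit.

Now the breaking bond. The amide starts with a C1-N2 distance of 1.39 Å at the reactant end of the path. The stretched structure has a C1-N2 distance of 2.09 Å at the transition state. The forecast of 1.95 Å for C1-N2 was 0.14 Å too short, which counts as a hit.

What motion carries the atoms across? The structure has a single imaginary frequency of 514i cm-1. Of the stretching of the two forming and breaking bonds in the imaginary mode, C1-N2 makes up 56%.

Now the look of the transition state. One convention for what comes next: the charges are IAO charges and the bond orders are of Wiberg's kind, in the IAO basis. The charge on nitrogen is my opening item: I read N2 with a charge of -0.17 e at the reactant end of the path, and then N2 with a charge of -0.38 e at the transition state. The two bonds that form and break show a bond order of 0.30 for C7-C1 and a bond order of 0.31 for C1-N2. The other two show a bond order of 1.24 for C4-N2 and a bond order of 1.31 for C7-C4. The path runs in one stage. C7-C1 has covered 29% of the way to its product bond order at the transition state. C1-N2 has covered 74% of the way to its product bond order. On average the two forming and breaking bonds stand at 52% of their change in bond order. The blind forecast that the transition state would be central holds: the transition state is central.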